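The bonds to be made and broken are named from the carbon labels of `C1COC([C@@H:4]2O[CH2:5][CH:7]=[CH:8]2)O1>>C1COC([c:4]2o[cH:5][cH:7][cH:8]2)O1.[H][H]`, each hydrogen taking the number of the carbon it starts on: H4-H5 forms, while H4-C4 and C5-H5 break. As drawn, from left to right, this step is a loss of dihydrogen from a five-membered ring (a 1,4-elimination across the ring).

What is the starting molecule? `[CH:7]1=[CH:8][C@H:4](C2OCCO2)O[CH2:5]1` is a dihydrofuran carrying a dioxolane as its substituent. Its five-membered ring holds one oxygen and four carbons. The ring oxygen joins C4 to C5, and on the other side of the ring the chain runs from C4 through C8 and C7 to C5. The one double bond of this ring is C8-C7. The dioxolane is a second five-membered ring, and the two rings are linked by a single bond from C4 to the dioxolane carbon that stands between two oxygens.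

Where do the two departing hydrogens sit? H4 stands on C4, which also bears the ring oxygen, C8 and the dioxolane, and which is drawn as a stereocentre with a defined configuration. H5 stands on C5, which also bears the ring oxygen, C7 and a second hydrogen. Both reacting carbons are therefore bonded to the ring oxygen, and the two hydrogens leave from opposite ends of the four-carbon chain. C8 and C7 each carry one hydrogen, and these two bonds to hydrogen stand unchanged on both sides.

What becomes of the carbon chain? C4-C8 rises to a double bond, C7-C5 rises to a double bond, and C8-C7 drops to a single bond.

What is new on the right? The ring of `[cH:7]1[cH:5]o[c:4](C2OCCO2)[cH:8]1` is now a furan, with two double bonds, and C4 bears the intact dioxolane and no hydrogen, so its stereocentre is gone. Beside it stands dihydrogen, `[H][H]`.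

Both barriers count from the reactant at its lowest located minimum, at B3LYP-D3(BJ)/def2-SVP, with geometries and harmonic frequencies of that level, as an ideal gas at 298.15 K and 1 atm; in this class one molecule passes through the saddle point. From electronic to Gibbs free energy a barrier adds three changes: zero-point energy, thermal enthalpy, and entropy times minus the temperature. 53.5 kcal/mol in electronic energy, 48.5 kcal/mol in free energy: a correction of -5.0 kcal/mol. 159 reactions counted for the class: a median correction of -4.1 kcal/mol, four in five between -4.8 kcal/mol and -3.7 kcal/mol; here it lies under that range. For a further reaction of the class: its electronic barrier less 4.1 kcal/mol, margin 0.7 kcal/mol: enough in at least four of five counted reactions. For this reaction the median correction gives 49.4 kcal/mol, the computed barrier 48.5 kcal/mol: a gap of 0.9 kcal/mol, outside the margin.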